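The nitrone `[CH2:3]=[N+:6]([O-:7])CC(=O)OC` has a methylene end, C3, double-bonded to the positively charged nitrogen N6. N6 also carries the negatively charged oxygen O7 and a methylene group that leads to a methyl ester. The alkene `[CH2:4]=[C:5](C)C(C)=O` has a methylene end, C4, double-bonded to C5, and C5 carries a methyl group and an acetyl group. Written as one line, the step is `COC(=O)C[N+:6](=[CH2:3])[O-:7].CC(=O)[C:5](C)=[CH2:4]>>COC(=O)C[N:6]1[CH2:3][C@:5](C)(C(C)=O)[CH2:4][O:7]1`.

As drawn, from left to right, this step is a 1,3-dipolar cycloaddition of a nitrone to an alkene.

Which bonds change? Two bonds form, C3-C5 and O7-C4. C3-N6 drops to a single bond, and C5-C4 drops to a single bond. The product `COC(=O)C[N:6]1[CH2:3][C@:5](C)(C(C)=O)[CH2:4][O:7]1` holds a ring of five atoms, N6, C3, C5, C4 and O7, and C5 keeps its methyl and acetyl groups.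

Where does the calculation stand? The saddle point and the minima on both sides were optimised at B3LYP-D3(BJ)/def2-SVP in the gas phase. At the saddle point the reacting atoms form a ring of five atoms; the shape is endo, with the acetyl group as reference, and s-cis. Two other levels, B3LYP/def2-SVP and PBE0-D3(BJ)/def2-TZVP, are single points on those geometries. What does each of them do to the barrier, and how high is the barrier at each?

Energies are given in electronic energy at B3LYP-D3(BJ)/def2-SVP in the gas phase and a barrier is counted from the separated molecules, unless something else is named.

Take the level that shares its basis set with the geometry's own. From B3LYP-D3(BJ)/def2-SVP to B3LYP/def2-SVP//B3LYP-D3(BJ)/def2-SVP the barrier, counted from the separated molecules, rises by 9.1 kcal/mol; both barriers are in electronic energy in the gas phase.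

And the remaining level, which differs in functional and in basis set? From B3LYP-D3(BJ)/def2-SVP to PBE0-D3(BJ)/def2-TZVP//B3LYP-D3(BJ)/def2-SVP the barrier, counted from the separated molecules, rises by 3.7 kcal/mol; both barriers are in electronic energy in the gas phase.

How high, then, is the barrier in each case? The calculation gives a barrier of 0.7 kcal/mol above the separated molecules, in electronic energy at B3LYP-D3(BJ)/def2-SVP in the gas phase. Next comes a barrier of 9.8 kcal/mol above the separated molecules, in electronic energy at B3LYP/def2-SVP//B3LYP-D3(BJ)/def2-SVP in the gas phase. The third figure is a barrier of 4.4 kcal/mol above the separated molecules, in electronic energy at PBE0-D3(BJ)/def2-TZVP//B3LYP-D3(BJ)/def2-SVP in the gas phase.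

Now the energy of the whole step, from the two reactants to the product. The step has a reaction energy of -31.4 kcal/mol between the separate, relaxed molecules of the two sides, in electronic energy at B3LYP-D3(BJ)/def2-SVP in the gas phase. Next comes a reaction energy of -20.5 kcal/mol between the separate, relaxed molecules of the two sides, in electronic energy at B3LYP/def2-SVP//B3LYP-D3(BJ)/def2-SVP in the gas phase. The third figure is a reaction energy of -31.1 kcal/mol between the separate, relaxed molecules of the two sides, in electronic energy at PBE0-D3(BJ)/def2-TZVP//B3LYP-D3(BJ)/def2-SVP in the gas phase.

One question remains: what happens to the count when it starts from the two partners already in contact? The step then has a barrier of 10.6 kcal/mol above the complex of the two partners, in electronic energy at B3LYP-D3(BJ)/def2-SVP in the gas phase. Counted from the complex of the two partners the barrier in electronic energy at B3LYP-D3(BJ)/def2-SVP in the gas phase is 9.9 kcal/mol higher than counted from the separated molecules. One caution: in a basis of this size each partner borrows the other's basis functions once the two are close, which lowers the complex and the transition state by a few kcal/mol against the separated molecules (basis-set superposition).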